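Read the groups off the reaction as drawn, `C[SiH:5](C)[C:2](c1ccco1)=[O:3]>>C[SiH:5](C)[O:3][C:2]c1ccco1`: the carbonyl carbon C2 bears a furan ring, a five-membered ring with one oxygen, joined through the ring carbon next to that oxygen, and it bears the silicon atom Si5. The step drawn here, read from left to right, is a 1,2-shift of silicon from carbon to oxygen in an acylsilane. What does Si5 carry besides C2? Two methyl groups and one hydrogen. And O3? In the reactant it is bound to C2 alone, by a double bond, and it carries nothing else. Are there formal charges on the drawing? None, on either side. Which bonds change, then? The Si5-C2 bond breaks, the new Si5-O3 bond forms, and C2-O3 drops to a single bond. What is new in the product, `C[SiH:5](C)[O:3][C:2]c1ccco1`? O3 now links Si5 and C2, and C2 is a carbene carbon with two bonds, one to O3 and one to the furan ring. The two barriers are taken from the reactant at its lowest located minimum; one level serves throughout, B3LYP-D3(BJ)/def2-SVP in the gas phase, for geometries and harmonic frequencies too; in this class one molecule passes through the saddle point. To the electronic barrier is added the change in zero-point energy, the energy that a molecule's vibrations keep even at absolute zero. In electronic energy the barrier is 36.2 kcal/mol, with zero-point energy 35.3 kcal/mol: this step's correction comes to -0.9 kcal/mol. 86 steps of the class are counted: their median correction is -0.8 kcal/mol, and four of five run from -1.1 kcal/mol to -0.4 kcal/mol; this step's correction lies inside that range. To estimate a further step of this class, take 0.8 kcal/mol off its electronic barrier and expect to be within 0.4 kcal/mol, as for at least four in five counted steps. Checked on this step itself: 35.4 kcal/mol from the rule, 35.3 kcal/mol from the calculation, a distance of 0.1 kcal/mol, inside the margin.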